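What does the step `C[C:3]1(O)C[N:8]1[CH:7](N)[OH:2]>>C[C:3](O)(C/[N:8]=[CH:7]/N)[OH:2]` do to its bonds, how far and which way is its barrier corrected, and what margin belongs on a further step of its class? The reacting atoms C3, O2, C7 and N8 form a ring of four atoms at the saddle point. In this step, as in every member of its class, a carbon-oxygen bond forms, a carbon-nitrogen bond breaks, a carbon-oxygen bond breaks and a carbon-nitrogen single bond becomes a double bond; the members are steps that start from one molecule, all from two public data sets and recomputed here. Of a structure only the changing bonds, and which of them have an atom in common, decide on membership; 10 non-hydrogen atoms is the largest member's size. The reactant is one neutral molecule built on a three-membered ring of C3, N8 and a methylene carbon. Beyond its two ring bonds, C3 carries a methyl group and a hydroxyl group. N8 has no hydrogen, and its third bond runs out of the ring to C7. C7 carries one hydrogen, an amino group and the hydroxyl oxygen O2. Between C3 and O2 stand N8 and C7 in the reactant. C7-O2 breaks and C3-O2 forms: the oxygen O2 changes its carbon partner. C3-N8 breaks, and the three-membered ring opens at that bond. C7-N8 rises to a double bond. The product is an open chain: C3 now bears two hydroxyl groups, the methyl group and the methylene carbon; N8 bears that methylene carbon and its double bond to C7; C7 bears one hydrogen and the amino group. The two barriers are taken from the minimum at the reactant end of the path; one level serves throughout, B3LYP-D3(BJ)/def2-SVP in the gas phase, for geometries and harmonic frequencies too; in this class one molecule passes through the saddle point. Zero-point energy is what a molecule's vibrations keep at absolute zero; a barrier takes in its change from starting point to saddle point. This step's barrier: 44.7 kcal/mol in electronic energy, 42.4 kcal/mol with zero-point energy; the correction is -2.3 kcal/mol. Four in five of 134 counted steps of the class show a correction from -4.0 kcal/mol to -2.3 kcal/mol, median -3.2 kcal/mol; this step's correction lies at the upper end of that range. An estimate for a further step of the class: its electronic barrier with 3.2 kcal/mol taken off, give or take 0.9 kcal/mol; at least four counted steps in five bear that out. Here: 44.7 kcal/mol less 3.2 kcal/mol leaves 41.5 kcal/mol, against 42.4 kcal/mol computed: 0.9 kcal/mol apart, inside the margin.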